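Methyl groups are the only substituents on the reacting atoms of `C/[N:9]=[C:1](\C)[N:7]=[C:4](C)C>>C[N:9]1[C:4](C)(C)[N:7]=[C:1]1C`: one on N9, one on C1 and two on C4, while N7 carries no group at all. None of these four atoms bears a hydrogen, and neither structure carries a formal charge. Its class: steps of two public data sets, computed anew, in which bonds between the same elements form, break and change their order in the same pattern.

The reactant is a single open-chain molecule with the backbone N9, C1, N7, C4. It has two carbon-nitrogen double bonds, C1-N9 and C4-N7, and the single bond C1-N7 links them. N9 stands at one end of this backbone with its methyl group, and C4 stands at the other end with its pair of methyl groups. C1, in the interior of the chain, holds the remaining methyl group. There is no partner in this step: reactant and product contain the same atoms, and no hydrogen changes place.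

The two ends of the backbone join as the new bond C4-N9 forms. One bond forms here and none breaks; the other three bonds of the list change their order. C4-N7 drops to a single bond. C1-N7 rises to a double bond. C1-N9 drops to a single bond. At the saddle point the reacting atoms form a ring of four atoms.

The product is a ring of four atoms with one double bond, C1-N7. C4 now bears two ring nitrogens and two methyl groups, and N9 bears three single bonds, one of them to its methyl group.

Gas phase, electronic energies, barriers from the minimum at the reactant end of the path; the geometries come from B3LYP-D3(BJ)/def2-SVP. -2.3 kcal/mol: by so much this step's barrier moves from M06-2X/def2-TZVP, 33.6 kcal/mol, to ωB97M-V/def2-TZVP, 31.3 kcal/mol. For that change the class's median is -1.9 kcal/mol over 33 steps computed alike; eight of ten lie between -2.3 kcal/mol and -1.4 kcal/mol; this step lies at the lower edge of that span. A next step of this class computed alike: its barrier at M06-2X/def2-TZVP plus the class's median, give or take 0.5 kcal/mol, is what to expect at ωB97M-V/def2-TZVP: it held in eight of ten or more of these steps. For this step the sum is 31.7 kcal/mol and the barrier at ωB97M-V/def2-TZVP 31.3 kcal/mol: 0.4 kcal/mol apart, within the allowance; taken as it is, the barrier at M06-2X/def2-TZVP misses that at ωB97M-V/def2-TZVP by 2.3 kcal/mol; this step is one of the 33 steps counted.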